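Bonds to track in `CCC(=O)[C@H:5]1[CH2:4][C:1](C(F)(F)F)=[N:7]1>>CCC(=O)/[CH:5]=[N:7]\[C:1](C(F)(F)F)=[CH2:4]`: C4-C5 breaks, and no new pair of atoms gets joined. The reactant is a four-membered ring made of C1, C4, C5 and N7, with one nitrogen in it and a ring double bond between C1 and N7. C1 carries the trifluoromethyl group. C4 is a methylene with no substituent, sitting between C1 and C5. C5 carries one hydrogen and a propanoyl group, attached through its carbonyl carbon, and C5 is the stereocentre of the ring as drawn. N7 has nothing on it apart from its two ring neighbours. So the bond that has to go runs from the bare methylene to the ring carbon bearing the ketone side chain. With the ring open, N7-C5 rises to a double bond, C1-N7 drops to a single bond, and C4-C1 rises to a double bond. The product is an open chain: C4 is now a terminal methylene, and C5 is now an imine carbon, with its propanoyl group and C1 drawn on the same side of the new double bond. This reaction's class has a card (a summary in numbers, counted over reactions of one class), which rests on 40 reactions of our own computing; each is, as drawn, a four-electron ring opening of a 1-azetine; these reactions all start from a 1-azetine with a trifluoromethyl group at position 2 and a group at position 4; for each the path counted is the one that forms the new carbon-nitrogen double bond in the (Z) form. All energies here are electronic, at ωB97M-V/def2-TZVP//B3LYP-D3(BJ)/def2-SVP in the gas phase, and a barrier is measured from the minimum at the reactant end of the path. The card's barriers have a median of 39.2 kcal/mol; eight of ten lie between 36.0 kcal/mol and 41.2 kcal/mol. For a member left out, the estimate by the others' median lies 1.6 kcal/mol from its calculated barrier on the mean; it comes within two kcal/mol for 72% of the members. Left out in its turn, this reaction is given 39.2 kcal/mol. The barrier that the calculation finds for this reaction is 36.1 kcal/mol. This reaction's barrier falls at the lower edge of the span of eight of ten of the card's barriers, within 0.1 kcal/mol of that end. The estimate came out 3.1 kcal/mol too high, a miss larger than the card's mean error of 1.6 kcal/mol. At the saddle point, C4-C5 measures 2.13 Å to 2.16 Å in eight of ten of the card's reactions, 2.15 Å by the card's estimate and 2.14 Å in the calculation.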